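In `CC[C:1]1=[CH:5][CH:6]=[CH:3]C1.N#C/[CH:7]=[CH:4]/Cl>>CC[C@:1]12C[C@H:3]([CH:6]=[CH:5]1)[C@@H:4](Cl)[C@@H:7]2C#N`, an ethyl group sits on C1, a cyano group on C7 and a chlorine atom on C4. The step drawn here, read from left to right, is a Diels-Alder reaction. The diene, `CC[C:1]1=[CH:5][CH:6]=[CH:3]C1`, is a five-membered carbon ring with double bonds at C1-C5 and C6-C3, a single bond at C5-C6, and a methylene group linking C3 to C1. Its termini are C1 and C3, and C3 bears a hydrogen. The dienophile, `N#C/[CH:7]=[CH:4]/Cl`, is an alkene whose double bond is C7-C4, with the cyano group and the chlorine atom drawn trans across it and one hydrogen on each carbon. Two bonds form in the same step: C1-C7 and C3-C4. C1-C5 and C6-C3 each drop to a single bond, C5-C6 rises to a double bond, and C7-C4 drops to a single bond. At the saddle point the reacting atoms form a ring of six atoms, and the transition state is endo, with cyano as the reference group. The product, `CC[C@@:1]12[CH:5]=[CH:6][C@@H:3](C1)[C@@H:4](Cl)[C@@H:7]2C#N`, contains a new six-membered carbon ring bridged by the methylene group. In it, C1 bears the ethyl group, C7 the cyano group and C4 the chlorine atom. In this class two molecules meet at the saddle point; its barriers here are measured from the separated molecules, at B3LYP-D3(BJ)/def2-SVP, on that level's own geometries and harmonic frequencies, each gas ideal at 1 atm, 298.15 K. Three terms lead from the electronic barrier to the free energy of activation: zero-point energy, thermal enthalpy, and minus the temperature times the entropy, each as a change. For this step the calculation gives 8.2 kcal/mol in electronic energy and 23.3 kcal/mol in free energy: its correction is +15.1 kcal/mol. Taken alone the entropy term amounts to +14.0 kcal/mol; joining two freely moving molecules into one unit at the saddle point trades translation and rotation for vibration. Counted over 3,917 of the class's steps, the correction has a median of +15.0 kcal/mol; the middle four fifths reach from +14.2 kcal/mol to +15.8 kcal/mol; the step told here lies inside that range. To estimate a further step of this class, add 15.0 kcal/mol to its electronic barrier and expect to be within 0.8 kcal/mol, as for at least four in five counted steps. This step's own sum, 23.2 kcal/mol, misses the computed 23.3 kcal/mol by 0.1 kcal/mol: inside the margin.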